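`CC(C)[C:10]1=[CH:11][CH2:8][CH:6]=[C:9](C)[CH2:4]1`

H8-H4 forms, and C8-H8 and C4-H4 break, in the step `CC(C)[C:10]1=[CH:11][CH2:8][CH:6]=[C:9](C)[CH2:4]1>>CC(C)[c:10]1[cH:11][cH:8][cH:6][c:9](C)[cH:4]1.[H][H]`. As drawn, from left to right, this step is a loss of dihydrogen from a cyclohexa-1,4-diene to an arene. The reactant is a six-membered carbon ring with two double bonds and two ring methylene groups, and it carries a methyl group and an isopropyl group. C10 bears the isopropyl group and is double-bonded to C11; C9 bears the methyl group and is double-bonded to C6. C8 stands between C11 and C6, whose only substituent beyond the ring is one hydrogen on C11 and the methyl-free hydrogen on C6. C4 stands between the two substituted carbons, C10 and C9, opposite C8 across the ring. Each of C8 and C4 holds two hydrogens, and one of each pair reacts: H8 on C8, H4 on C4. Dihydrogen is the second product. In the arene, C8-C6, C8-C11, C9-C4 and C4-C10 gain double-bond character, and C10-C11 and C6-C9 are drawn as aromatic ring bonds. Barriers are told in electronic energy, at B3LYP-D3(BJ)/def2-SVP; barriers are heights above the reactant at its lowest located minimum; nothing was optimised in a solvent model: the gas-phase geometries are kept, and the energy in such a model is computed on them as they are. In the gas phase this step's barrier is 46.2 kcal/mol; in a conductor-like polarizable continuum model of acetonitrile it is 45.7 kcal/mol: the change of medium shifts the barrier by -0.5 kcal/mol. Across the 117 steps counted in this class, eight of ten shifts lie from -0.5 kcal/mol to -0.1 kcal/mol, around a median of -0.3 kcal/mol; this step is one of the counted; it lies at the lower edge of that span. With a further step of the class in view, the class's rule gives that step's barrier in the conductor-like model of acetonitrile as the one in the gas phase less 0.3 kcal/mol; the margin that goes with the estimate is 0.2 kcal/mol, the span's greatest distance from the median; the margin is as wide as the shift scatters in the class and says nothing of a model's accuracy; with 0.2 kcal/mol of margin on 0.3 kcal/mol, eight cases of ten share the sign of the shift, while its size runs from -0.5 kcal/mol to -0.1 kcal/mol. Worked through for this step, 46.2 kcal/mol less 0.3 kcal/mol equals 45.9 kcal/mol, and the calculation in the conductor-like model of acetonitrile has 45.7 kcal/mol, and that leaves 0.2 kcal/mol, inside the margin; had nothing been taken off, 0.5 kcal/mol would lie between the two.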